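`O=[S:6]1(=O)[CH2:5][CH:2]=[C:1](c2cccc(C(F)(F)F)c2)[CH2:4]1`

Five bonds are at stake, C5-S6, C4-S6, C5-C2, C1-C4 and C2-C1, in this reaction: `O=[S:6]1(=O)[CH2:5][CH:2]=[C:1](c2cccc(C(F)(F)F)c2)[CH2:4]1>>O=[S:6]=O.FC(F)(F)c1cccc([C:1]([CH:2]=[CH2:5])=[CH2:4])c1`. As drawn, from left to right, this step is a cheletropic loss of sulfur dioxide from a 3-sulfolene to a diene.

What is the starting molecule? It is a ring of five atoms: one sulfur and four carbons. S6 bears two oxygen atoms, each by a double bond, and is bonded to C4 and C5. C5 is bonded to C2, C2 is joined to C1 by the one carbon-carbon double bond of the ring, and C1 is bonded to C4.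

What sits at these atoms? C4 and C5 are methylene carbons with two hydrogens each, and C2 bears one hydrogen. C1 bears no hydrogen. It carries a phenyl ring, and that phenyl ring has a trifluoromethyl group meta to C1.

What becomes of the sulfur? C5-S6 breaks and C4-S6 breaks in the same step. S6 then holds its two oxygen atoms and nothing else, and sulfur dioxide stands free as a molecule of its own.

What becomes of the four ring carbons? C5-C2 rises to a double bond. C1-C4 rises to a double bond. C2-C1 drops to a single bond.

What does each carbon bear in the diene? It is an open chain whose two ends, C4 and C5, are methylene carbons bonded to no sulfur. C2 keeps its one hydrogen, and C1 keeps the substituted phenyl ring.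

Both barriers count from the reactant at its lowest located minimum, at B3LYP-D3(BJ)/def2-SVP in the gas phase, with geometries and harmonic frequencies of that level; in this class one molecule passes through the saddle point. The energy that vibrations keep at absolute zero, the zero-point energy, differs between starting point and saddle point: that difference is added. 20.0 kcal/mol in electronic energy, 18.0 kcal/mol with zero-point energy: a correction of -2.0 kcal/mol. Four in five of 488 counted reactions of the class show a correction from -2.2 kcal/mol to -1.7 kcal/mol, median -2.0 kcal/mol. A margin of 0.3 kcal/mol around the electronic barrier less 2.0 kcal/mol took in at least four in five of these reactions: keep it for a further reaction. Here: 18.0 kcal/mol with the median correction, 18.0 kcal/mol by the calculation: 0.0 kcal/mol apart, inside the margin. B3LYP-D3(BJ)/def2-SVP puts this step's electronic barrier too low: on the same geometries ωB97M-V/def2-TZVP gives 33.5 kcal/mol.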